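A: In `FC(F)(F)[C:4](=[NH:7])[O:1][CH2:5]/[CH:3]=[CH:2]\Cl>>FC(F)(F)[C:4]([NH:7][C@@H:2](Cl)[CH:3]=[CH2:5])=[O:1]`, a trifluoromethyl group sits on C4, which also carries N7 and O1, and a chlorine sits on C2, at the alkene end. C5 is a methylene group bonded to O1 and to C3.

B: Which bonds does the drawing change?

A: The step drawn here, read from left to right, is a [3,3]-sigmatropic rearrangement of an allylic imidate to an amide (the Overman type).

A: N7-C2 forms and O1-C5 breaks. C3-C2 drops to a single bond and C5-C3 rises to a double bond. N7-C4 drops to a single bond and C4-O1 rises to a double bond. The reacting atoms N7, C4, O1, C5, C3 and C2 form a ring of six atoms.

B: What would one expect from those groups, with only the structures in hand?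

A: The forecaster reasoned that this would be one pericyclic event with a single transition state, and it expected one stage. The forecaster thought the trifluoromethyl group would leave N7 a weak nucleophile. It reasoned that the chlorine would pull electron density from C2 as well. Both effects should weaken the forming N7-C2 contact, so O1-C5 should change first.

B: And where should the transition state fall?

A: The forecaster expected the amide to be much more stable than the imidate, so it judged that the transition state would be early.

B: The height?

A: The forecaster guessed the barrier from rearrangements of this kind.

B: Let us walk the path, then. Which conventions apply?

A: What follows is electronic energy at B3LYP-D3(BJ)/def2-SVP in the gas phase, with each barrier counted from the minimum at the reactant end of the path, wherever nothing else is named. This step's numbers are for its chair transition state. For the bonds, bond orders are Wiberg bond orders in the IAO basis.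

B: Where does the transition state lie?

A: The transition state comes at 45% of the stretch of the path in which the bonds change. Look there at N7-C2 and O1-C5: 45% of the way along the stretch of the path in which the bonds change, the electronic energy at B3LYP-D3(BJ)/def2-SVP in the gas phase lies 34.5 kcal/mol above the minimum at the reactant end of the path; N7-C2 measures 2.20 Å (bond order 0.30), O1-C5 measures 2.01 Å (0.35).

B: How does that position rate by the bond changes?

A: The blind forecast that the transition state would be early does not hold: judged by how far the bond changes have come at the transition state, 46% on average (under 40% early, over 60% late), the transition state is central; the per cent of the stretch says where it lies on the way, which is another measure.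

B: How high is the climb?

A: The calculation arrives at a barrier that comes to 39.7 kcal/mol in electronic energy above the minimum at the reactant end of the path at ωB97M-V/def2-TZVP//B3LYP-D3(BJ)/def2-SVP in the gas phase. The path itself carries a barrier that comes to 34.5 kcal/mol in electronic energy above the minimum at the reactant end of the path at B3LYP-D3(BJ)/def2-SVP in the gas phase. The blind forecast of 27.0 kcal/mol for the barrier in electronic energy above the minimum at the reactant end of the path at B3LYP-D3(BJ)/def2-SVP in the gas phase lies 7.5 kcal/mol under the calculated value.

B: Do N7-C2 and O1-C5 change together or one after the other?

A: The blind forecast that O1-C5 would change before N7-C2 along the path holds: along the path O1-C5 changes before N7-C2. Bond by bond, O1-C5 has made half of its change by 36% of the stretch of the path in which the bonds change, and N7-C2 has made half of its change by 61% of that stretch.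

B: How many stages does the path have?

A: The blind forecast that the path would run in one stage holds: along the path the bonds change in one stage.

B: What stands at N7-C2 and O1-C5 further along the stretch?

A: 98% of the way along the stretch of the path in which the bonds change, the electronic energy at B3LYP-D3(BJ)/def2-SVP in the gas phase lies 7.0 kcal/mol above the minimum at the reactant end of the path; N7-C2 measures 1.55 Å (bond order 0.93), O1-C5 measures 2.41 Å (0.03). The path goes on beyond the point at 98% of that stretch: the energy there is still 22.8 kcal/mol above the minimum at the product end of the path. The step closes with a -15.8 kcal/mol reaction energy in electronic energy between the minima at the two ends of the path at B3LYP-D3(BJ)/def2-SVP in the gas phase.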